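`[Pd+:3]([c:1]1c(sc2c1cccc2)-c1nnc(o1)CNc1ccccc1)(<-[OH:2][B-:4]1(OCCO1)[c:6]1ccc(cc1)F)<-[P:5](C)(C(C)(C)C)C(C)(C)C>>[Pd:3]([c:1]1c2c(cccc2)sc1-c1nnc(o1)CNc1ccccc1)(<-[P:5](C)(C(C)(C)C)C(C)(C)C)(<-[OH:2][B:4]1OCCO1)[c:6]1ccc(cc1)F`

The bond Pd3-C6 is completed, and C6-B4 is lost. What happens here is an aryl transfer from boron to palladium (a transmetalation). On the drawing we see Pd3 holding C1 of the benzothiophene ring and O2 of the hydroxyl group that links it to B4. Pd3 carries di-tert-butylmethylphosphine through P5. We mark a positive charge on Pd3 and a negative charge on B4, which also carries C6 of the fluorophenyl ring and the two oxygens of a five-membered ring. C6 already touches Pd3 at the start, though the drawing shows no bond between the two. Behind the energies and structures stands a neural network potential, OrbMol v2.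

The forecaster saw a cationic, T-shaped palladium whose site across from P5 was only weakly filled by C6, and judged the aryl group already pre-organised for transfer. It reasoned that electron-poor palladium facing an electron-rich boronate would drive the move, with the polarised C6-B4 bond weakened and the para fluorine withdrawing too little to spoil the nucleophilic character of C6. It pictured a short slide of C6 from boron to palladium inside the ring of Pd3, O2, B4 and C6, and it charged the barrier mainly to ring strain and the tilt of the aryl plane, which led it to call the barrier low. It placed the saddle point early to central, with Pd3 and C6 already near their final separation and C6-B4 stretched only part of the way. For the product it counted a true bond from palladium to the aryl carbon, the end of the charge separation and a planar boron fed by its ring oxygens. It set the weak remaining O2 donor and the strain of an aryl group opposite phosphine against these gains, and still called the step clearly downhill.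

Now we turn to the calculation. Gas-phase electronic energy is meant, measured from the first minimum. We find an 8.6 kcal/mol barrier. The barrier belongs to a single initial conformer. On the barrier the forecaster offered 10.0 kcal/mol, which is 1.4 kcal/mol too high. The second minimum sits 3.8 kcal/mol below the first, which leaves a barrier of 12.4 kcal/mol for the way back. The guess of -18.0 kcal/mol for end minus start proved 14.2 kcal/mol too low. The potential stands in for ωB97M-V/def2-TZVPD. Pd3-C6 goes from 2.31 Å through 2.14 Å in the transition state to 2.03 Å. On the forming bond at the transition state the forecaster named 2.20 Å, which is 0.06 Å too long. C6-B4 is 1.64 Å in the first minimum and 1.97 Å at the saddle. The guess of 1.90 Å for the breaking bond at the transition state came out 0.07 Å too short. At the transition state the four atoms on Pd3 pair off, C6 across from P5 and O2 across from C1, and the angle P5-Pd3-C6 runs from 174° in the transition structure to 176° in the second minimum. In the first minimum the angle Pd3-C6-B4 is 83°, at the transition state 76°. Pd3-C1 keeps the value 1.97 Å from start to end. In the first minimum Pd3-P5 is 2.30 Å, at the transition state 2.35 Å, in the second minimum 2.42 Å. B4-O2 is 1.46 Å in the transition state, against 1.56 Å in the first minimum and 1.39 Å in the second minimum. This is one step of the cycle, from a complex taken as already formed.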